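Start with the drawing and nothing else: `C1CC1[C:3]#[N+:8][O-:7].CN(C)C(=O)[C:4]#[N:5]>>CN(C)C(=O)[c:4]1[o:7][n:8][c:3](C2CC2)[n:5]1`. C3 carries a cyclopropyl group and is joined to N8, which in turn is joined to O7. C4 carries a dimethylamide group through its carbonyl carbon and is joined to N5. The step drawn here, read from left to right, is a 1,3-dipolar cycloaddition of a nitrile oxide to a cyano group. Partner A is `[O-:7][N+:8]#[C:3]C1CC1`, which bears C3, O7 and N8, and partner B is `CN(C)C(=O)[C:4]#[N:5]`, which bears C4 and N5.

What must change? Two bonds form, C3-N5 and O7-C4. The product ring has five atoms, and it holds C3, N5, C4, O7 and N8. The drawing leaves several things open, and each needs its own answer. How long are the forming bonds at the saddle point? What does the finished ring have in their place?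

The optimised saddle point has 2.00 Å for C3-N5 and 2.19 Å for O7-C4 at the transition state, with a single imaginary frequency of 437i cm-1. In the finished ring the calculation has C3-N5 at 1.38 Å at the product end of the path and O7-C4 at 1.34 Å.

Charges are IAO charges and bond orders are Wiberg bond orders in the IAO basis, at B3LYP-D3(BJ)/def2-SVP. How far has each new bond come? The bond order of C3-N5 at the transition state, 0.34, is larger than that of O7-C4, 0.24. What of the bonds already drawn in the partners? The saddle point holds N8-O7 with a bond order of 1.33 at the transition state, C3-N8 with a bond order of 2.10 and N5-C4 with a bond order of 2.55. So where between reactant and product does this point lie? On average the two forming bonds stand at 24% of their change in bond order, and the transition state is early. Do the bonds change in one sweep or in separate stretches? Along the path the bonds change in one stage.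

Which partner gives electrons? Partner A has given up 0.03 e of charge at the transition state, and partner B has taken up 0.03 e of charge at the transition state.

Energies come next. Unless something else is named, an energy here is a free energy (low modes after Grimme, 1 atm) at B3LYP-D3(BJ)/def2-TZVP on geometries from B3LYP-D3(BJ)/def2-SVP in the gas phase and a barrier is counted from the complex of the two partners. What does it cost to bend each partner into shape? The electronic distortion energy of partner A at B3LYP-D3(BJ)/def2-SVP in the gas phase, 23.3 kcal/mol, is larger than that of partner B, 2.8 kcal/mol. What do the bent partners get back from each other? The calculation has an electronic interaction energy of -19.8 kcal/mol between the two distorted partners at the transition state at B3LYP-D3(BJ)/def2-SVP in the gas phase.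

How high is the climb, then? The step needs an 18.8 kcal/mol barrier in free energy (low modes after Grimme, 1 atm) above the complex of the two partners at B3LYP-D3(BJ)/def2-TZVP//B3LYP-D3(BJ)/def2-SVP in the gas phase. And where does the step end? The path closes with a reaction energy of -36.1 kcal/mol in free energy (low modes after Grimme, 1 atm) between the minima at the two ends of the path at B3LYP-D3(BJ)/def2-TZVP//B3LYP-D3(BJ)/def2-SVP in the gas phase.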